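`C[C:3](c1nc(N)c2ncn([C@H]3O[C@H](C[OH:6])[C@@H]([OH:8])[C@H]3O)c2n1)=[O:10].[RuH:4]1<-2<-3<-4<-5<-6(<-[cH]7[cH]2[cH]3[cH]6[cH]4[cH]57)<-[NH2:5]CC[N]1S(=[O:1])(=[O:7])C`

Next to the metal sit the hydride H4 and the amine nitrogen N5 with its proton H5, and the partner they meet is the ketone of an acetyl adenosine, drawn here beside the ruthenium hydride complex: `C[C:3](c1nc(N)c2ncn([C@H]3O[C@H](C[OH:6])[C@@H]([OH:8])[C@H]3O)c2n1)=[O:10].[RuH:4]1<-2<-3<-4<-5<-6(<-[cH]7[cH]2[cH]3[cH]6[cH]4[cH]57)<-[NH2:5]CC[N]1S(=[O:1])(=[O:7])C>>C[C@H:3](c1nc(N)c2ncn([C@H]3O[C@H](C[OH:6])[C@@H]([OH:8])[C@H]3O)c2n1)[OH:10].[Ru:4]<-1<-2<-3<-4<-56([N](CC[NH:5]6)S(=[O:7])(=[O:1])C)<-[cH]6[cH]1[cH]5[cH]2[cH]4[cH]36`. The neural network potential OrbMol v2 produced coordinates and energies. At the start Ru4 carries benzene and a mesylated ethylenediamine. The second nitrogen of that chelate carries the sulfonyl group, with its oxygens O1 and O7. On the other molecule, C3 holds the ketone oxygen O10 and the purine ring, which also bears an amino group and the ribose sugar. That sugar offers the hydroxyl hydrogens H6 and H8. The drawing shows a transfer of two hydrogens, one from ruthenium and one from nitrogen, to a carbonyl group. As drawn, C3-H4 and O10-H5 form, and Ru4-H4 and N5-H5 break.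

The drawing leaves a few things open. Do the two molecules stay together through the step? How do the purine and the benzene meet? How far along are the hydride and the proton at the saddle point? Do H6 and H8 stay near O1 and O7? Does an intermediate lie between the two ends? Let me take these in turn, starting with the overall shape.

The two drawn molecules make up a single complex at the start and at the end. In the arrangement computed, the aromatic ring on C3 faces the ring ligand of Ru4. No bond lengths are given for the start and the end, as too few were checked. At the transition state the hydride lies nearer to carbon than to the metal but still bridges both, and the proton is on the move. C3-H4 is 1.27 Å at the top, and Ru4-H4 reads 1.86 Å at the top. O10-H5 is 1.28 Å at the top, and at the top N5-H5 reads 1.22 Å. At the top O10-C3 measures 1.31 Å, and Ru4-N5 measures 2.08 Å at the top. At the top the angle Ru4-H4-C3 comes to 140°, and the angle N5-H5-O10 measures 163° at the top.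

Now the sugar contacts. The distance H6···O1 is 1.9 Å at the outset, 1.9 Å at the top and 2.0 Å at the finish. H8···O7 reads 1.9 Å at the top, against 1.8 Å at the outset and 1.8 Å at the finish.

OrbMol v2 approximates ωB97M-V/def2-TZVPD; a small network taught at this level on similar steps corrected its electronic energies. The path runs through to the alcohol, and it is less sure that no ion pair, with the hydride alone moved, lies on the way behind a saddle point of its own. The scale is gas-phase electronic energy, from the starting form. This step has a barrier of 26.4 kcal/mol. The start is one located arrangement of the partners, in one conformer, which need not be the lowest. The second minimum sits 8.1 kcal/mol above the first. Electronic energies contain no zero-point energy, and a hydrogen moves in this step. The remaining steps of the cycle were left out.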